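Question: for the step `C[Si](C)(C)C[C@@H:1]1[CH:2]=[CH:7][CH2:4]1>>C[Si](C)(C)C/[CH:1]=[CH:2]\[CH:7]=[CH2:4]`, which bonds change between the labelled atoms, how high is its barrier, and what does that barrier say for a next step of the same class?

Answer: C1 carries the one substituent on the reacting atoms, a trimethylsilylmethyl group joined through its methylene carbon, and beside it one hydrogen. The silicon atom stands on that methylene carbon and bears three methyl groups, so it lies one carbon away from C1, outside the ring. C1 is a stereocentre as drawn. C2 and C7 each bear one hydrogen, and C4 is a methylene carbon with two hydrogens. The step drawn here, read from left to right, is an electrocyclic ring opening of a cyclobutene.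

The reactant holds a ring of four carbon atoms with one double bond in it. Around that ring, C1 is bonded to C2 and to C4, C2 to C7 by the double bond, and C7 to C4. No bond forms in this step, and no bond to silicon changes. C1-C4 breaks, so the ring opens. C1-C2 rises to a double bond, C7-C4 rises to a double bond, and C2-C7 drops to a single bond. What is new in the product `[CH2:4]=[CH:7]/[CH:2]=[CH:1]\C[Si](C)(C)C` is an open chain of these four carbons with two double bonds. C1 is now a double-bond carbon bearing the trimethylsilylmethyl group and one hydrogen, and as drawn that group and C7 stand on the same side of C1-C2. C4 is now a terminal methylene end.

Electronic energies in the gas phase, barriers from the reactant at its lowest located minimum; both levels on geometries from B3LYP-D3(BJ)/def2-SVP. The barrier of this step: 41.2 kcal/mol at M06-2X/def2-TZVP; 41.5 kcal/mol at ωB97M-V/def2-TZVP; the move, +0.3 kcal/mol. The class's own record, 208 steps computed alike: a median move of +0.3 kcal/mol, eight of ten from 0.0 kcal/mol to +0.9 kcal/mol: this step lies inside that span. A small median move, +0.3 kcal/mol: on a next step of this class computed alike allow for 0.6 kcal/mol around the barrier at M06-2X/def2-TZVP with the median added: so near the sum came to the barrier at ωB97M-V/def2-TZVP in eight of ten or more of these steps. For this step the sum is 41.5 kcal/mol and the barrier at ωB97M-V/def2-TZVP 41.5 kcal/mol: 0.0 kcal/mol apart, within the allowance.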